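`FC(F)(F)[C:5]1=[CH:2][C@@H:6](c2ccccc2)[O:1]1>>FC(F)(F)[C:5](/[CH:2]=[CH:6]/c1ccccc1)=[O:1]`

`FC(F)(F)[C:5]1=[CH:2][C@@H:6](C2CC2)[O:1]1>>FC(F)(F)[C:5](/[CH:2]=[CH:6]/C1CC1)=[O:1]`

Each of the two reactions drawn here, read from left to right, is a four-electron ring opening of a 2H-oxete.

One group differs between the two drawings: the phenyl member carries a phenyl ring on C6, and the cyclopropyl member carries a cyclopropyl ring on that atom. The rest of the two reactants is drawn alike. Each reactant is a four-membered ring of O1, C5, C2 and C6, with one oxygen and three carbons. C5 and C2 share the ring's double bond. C5 also bears a trifluoromethyl group, C2 bears one hydrogen, and C6 bears one hydrogen and the varied group. In both reactions one bond breaks, O1-C6, and no connection appears between atoms that were unbonded, so the ring opens into a chain. O1-C5 rises to a double bond, C2-C6 rises to a double bond, and C5-C2 drops to a single bond. The varied group stands directly on C6, an atom that loses a bond. The products are open-chain ketones: the carbonyl carbon C5 holds the trifluoromethyl group and C2, and the C2-C6 double bond is drawn trans, with the phenyl ring or the cyclopropyl ring on C6.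

Either member's barrier starts from the reactant at its lowest located minimum; one set of geometries, from the gas phase, serves both media; the kind of energy and the level stay the same throughout: electronic energy, at B3LYP-D3(BJ)/def2-SVP; no lower barrier is named where the two lie within 1.0 kcal/mol.

In the gas phase, the phenyl member has a barrier of 14.9 kcal/mol and the cyclopropyl member one of 17.5 kcal/mol; the gap is 2.6 kcal/mol, and the lower barrier is the phenyl member's.

In a conductor-like polarizable continuum model of acetonitrile the barrier is 12.5 kcal/mol for the phenyl member and 14.7 kcal/mol for the cyclopropyl member; the gap is 2.2 kcal/mol, and the lower barrier is the phenyl member's.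

The barriers move by -2.4 kcal/mol for the phenyl member and by -2.8 kcal/mol for the cyclopropyl member between the gas phase and the conductor-like model of acetonitrile; the gap, the cyclopropyl member's barrier less the phenyl member's, goes from +2.6 kcal/mol to +2.2 kcal/mol: a move of 0.4 kcal/mol.

Among 368 counted pairs that 264 reactions of the class form, the same change of medium moves a barrier by 1.8 kcal/mol in the median and a pair's gap by 0.4 kcal/mol, sizes without sign; eight of ten gaps move by 0.9 kcal/mol or less; the order that is called in the gas phase, in 296 pairs, stands in the conductor-like model of acetonitrile in 287, is turned round in none and is too close to call in 9; the count holds this pair too.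

If a further pair of this class is in question, the estimate of the gap in the conductor-like model of acetonitrile is the gap in the gas phase, to within 0.9 kcal/mol in eight cases of ten; a barrier by itself moves by 1.8 kcal/mol in the median, at least twice as far as a gap (0.4 kcal/mol); the 0.9 kcal/mol comes from the spread of the gaps' moves and holds nothing of the error of the continuum model.

For this pair the gap's move is 0.4 kcal/mol: within the 0.9 kcal/mol of eight in ten; the phenyl member has the lower barrier in the gas phase and in the conductor-like model of acetonitrile alike: the order holds.

How often such an estimate holds was counted on some computed cases of the class; for further cases it may hold less often.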